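Start with the drawn structures. The diene `[CH2:8]=[CH:7][C:5](=[CH2:3])OC` carries a methoxy group on the inner carbon C5. C5 is double-bonded to the methylene end C3 and single-bonded to C7, and C7 is double-bonded to the other methylene end C8. The partner `[CH2:4]=[CH:1][N+](=O)[O-]` has its nitro group on C1, and C4 beside it is a bare methylene end.

Each end of the diene has to bond to one carbon of the partner, and the reacting atoms form a ring of six atoms. There are two ways to connect them. In the meta connection, C8-C4 and C3-C1 form: `CO[C:5]([CH:7]=[CH2:8])=[CH2:3].O=[N+]([O-])[CH:1]=[CH2:4]>>CO[C:5]1=[CH:7][CH2:8][CH2:4][C@H:1]([N+](=O)[O-])[CH2:3]1`. The product `CO[C:5]1=[CH:7][CH2:8][CH2:4][C@H:1]([N+](=O)[O-])[CH2:3]1` has one ring carbon, C3, between C1 and C5. In the para connection, C8-C1 and C3-C4 form: `CO[C:5]([CH:7]=[CH2:8])=[CH2:3].O=[N+]([O-])[CH:1]=[CH2:4]>>CO[C:5]1=[CH:7][CH2:8][C@H:1]([N+](=O)[O-])[CH2:4][CH2:3]1`. The product `CO[C:5]1=[CH:7][CH2:8][C@H:1]([N+](=O)[O-])[CH2:4][CH2:3]1` has C1 across the ring from C5. Either way, C7-C5 rises to a double bond, while C8-C7, C5-C3 and C4-C1 each drop to a single bond. Each connection runs by an endo path and by an exo path. The exo meta path ends in `CO[C:5]1=[CH:7][CH2:8][CH2:4][C@@H:1]([N+](=O)[O-])[CH2:3]1` and the exo para path in `CO[C:5]1=[CH:7][CH2:8][C@@H:1]([N+](=O)[O-])[CH2:4][CH2:3]1`, each drawn with the opposite configuration at C1. These are the mirror images of the products drawn above, but the hand drawn is arbitrary, since each path gives both enantiomers.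

From the structures, the forecaster mistakenly reasoned that the methoxy group would push the largest orbital coefficient onto C8, when a donor on C5 in fact puts the largest HOMO coefficient on C3. It reasoned that the nitro group would leave C4 as the most electrophilic carbon, with the largest coefficient on that side. On the mistaken premise about C8, the best match should then pair C8 with C4 and C3 with C1, the meta connection. The forecaster thought that this supposed effect of the methoxy group would outweigh the endo effect. The endo approach should then only split each pair, with the endo path below its exo partner. The forecaster expected that the barriers would rise from endo meta through exo meta and endo para to exo para.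

The level is ωB97M-V/def2-TZVP//B3LYP-D3(BJ)/def2-SVP in the gas phase and the energies are given in electronic energy, unless something else is named; a barrier is counted from the separated molecules. The blind forecast that the barriers would rise in the order the endo meta path, the exo meta path, the endo para path and the exo para path does not hold: in rising order of the barrier in electronic energy above the separated molecules at ωB97M-V/def2-TZVP//B3LYP-D3(BJ)/def2-SVP in the gas phase: the endo para path, 13.3 kcal/mol; the exo para path, 15.6 kcal/mol; the endo meta path, 16.7 kcal/mol; the exo meta path, 17.9 kcal/mol. These four barriers stretch over a range of 4.6 kcal/mol between the lowest and the highest value of the barrier in electronic energy above the separated molecules at ωB97M-V/def2-TZVP//B3LYP-D3(BJ)/def2-SVP in the gas phase in the series.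

Now the two para paths. The endo para path is favoured over the exo para path, of the paths computed. For the gap between them, the barrier in electronic energy above the separated molecules at ωB97M-V/def2-TZVP//B3LYP-D3(BJ)/def2-SVP in the gas phase of the exo para path lies 2.3 kcal/mol above that of the endo para path. Across the two connections, the barrier in electronic energy above the separated molecules at ωB97M-V/def2-TZVP//B3LYP-D3(BJ)/def2-SVP in the gas phase of the endo meta path lies 3.4 kcal/mol above that of the endo para path. Setting the other meta path beside the same reference, the barrier in electronic energy above the separated molecules at ωB97M-V/def2-TZVP//B3LYP-D3(BJ)/def2-SVP in the gas phase of the exo meta path lies 4.6 kcal/mol above that of the endo para path.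

For the saddle points themselves, by bond order is meant the Wiberg bond order in the IAO basis, by charge the IAO charge, at B3LYP-D3(BJ)/def2-SVP. The transition state is early in all four paths. What remains to ask is how far each new bond has come on each path.

In the para connection, the new bonds are C8-C1 and C3-C4. C8-C1 has covered 13% of the way to its product bond order at the transition state of the endo para path, and C3-C4 has covered 43% of the way to its product bond order. At the transition state of the endo para path, C8-C1 is less advanced than C3-C4. On to the exo partner. C8-C1 has covered 18% of the way to its product bond order at the transition state of the exo para path, and C3-C4 has covered 49% of the way to its product bond order. At the transition state of the exo para path, C3-C4 is further along than C8-C1.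

In the meta connection, the new bonds are C8-C4 and C3-C1. C8-C4 has covered 43% of the way to its product bond order at the transition state of the endo meta path, and C3-C1 has covered 26% of the way to its product bond order. C8-C4 is further along than C3-C1 at the transition state of the endo meta path. Again the exo partner. C8-C4 has covered 44% of the way to its product bond order at the transition state of the exo meta path, and C3-C1 has covered 27% of the way to its product bond order.

Now the charges on C1, the carbon with the nitro group. The para pair has a charge of -0.16 e on C1 at the transition state of the endo para path and a charge of -0.16 e on C1 at the transition state of the exo para path. The meta pair has a charge of -0.11 e on C1 at the transition state of the endo meta path and a charge of -0.11 e on C1 at the transition state of the exo meta path.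

Finally, the products. In rising order of the reaction energy in electronic energy between the separate, relaxed molecules of the two sides at ωB97M-V/def2-TZVP//B3LYP-D3(BJ)/def2-SVP in the gas phase: the exo para path, -51.5 kcal/mol, and the endo para path, -51.2 kcal/mol, and the endo meta path, -51.1 kcal/mol, and the exo meta path, -51.1 kcal/mol, about the same. The small gap between the enantiomeric para products can only come from the conformers computed.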